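Bonds to make in `FC(F)[C:8]#[N+:9][S-:5].COC[C:3](c1ncco1)=[O:7]>>COC[C@:3]1(c2ncco2)[C:8](C(F)F)=[N:9][S:5][O:7]1` are C8-C3 and S5-O7, and the bonds that give up one order as drawn are C8-N9 and C3-O7.

As drawn, from left to right, this step is a 1,3-dipolar cycloaddition of a nitrile sulfide to a carbonyl group. This way round is one of two ways in which these two partners could add; calculation alone does not settle which way such partners take in an experiment.

Note to self on the partners. The nitrile sulfide is the three-atom chain C8, N9, S5: C8 carries a difluoromethyl group and a triple bond to N9, N9 has the formal positive charge, and S5 has the formal negative charge. The other partner is a ketone, with C3 as the carbonyl carbon and O7 as the carbonyl oxygen. C3 carries a methoxymethyl group on one side and an oxazole ring on the other, attached through the ring carbon between the ring nitrogen and the ring oxygen.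

Now the bond changes. C8 bonds to C3 and S5 bonds to O7, joining the two ends of the chain to the two ends of the carbonyl group. That closes a five-membered ring of C3, C8, N9, S5 and O7. C8-N9 is a double bond in the product, and C3-O7 drops to a single bond. The product is neutral as drawn, with neither formal charge left. C3 goes from three bonded neighbours to four and becomes a stereocentre, drawn with one defined configuration.

One level serves throughout, B3LYP-D3(BJ)/def2-SVP, and the energies are electronic; the geometries are those optimised in the gas phase, and a solvent model enters by single-point energies on them; a barrier is counted from the separated molecules. This step's barrier stands at 8.3 kcal/mol in the gas phase and at 11.0 kcal/mol in a conductor-like polarizable continuum model of toluene, a shift of +2.7 kcal/mol with the change of medium. With 52 steps of this class counted, the shift of the barrier has +1.9 kcal/mol as its median and +1.2 kcal/mol to +2.7 kcal/mol as the span of eight in ten; this step does not belong to those counted and lies at the upper edge of that span; the remark given above for this step is of the kind for which most steps were kept out of such counts. With a further step of the class in view, add 1.9 kcal/mol to the value in the gas phase, and the result estimates that step's barrier in the conductor-like model of toluene, plus or minus 0.8 kcal/mol (so far does the span reach from its median); such a margin leaves the continuum model's own error aside. Worked through for this step, 8.3 kcal/mol plus 1.9 kcal/mol equals 10.2 kcal/mol, while the conductor-like model of toluene gives 11.0 kcal/mol, so that 0.8 kcal/mol lies between the two, inside the margin; without the 1.9 kcal/mol of the rule the gap is 2.7 kcal/mol.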